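`CCO[C:3]1=[CH:6][CH2:10][S:9](=O)(=O)[CH2:8][CH:4]=[CH:1]1`

Two bonds have to break in this step, C10-S9 and C8-S9, and the reaction as drawn is `CCO[C:3]1=[CH:6][CH2:10][S:9](=O)(=O)[CH2:8][CH:4]=[CH:1]1>>CCO/[C:3]([CH:6]=[CH2:10])=[CH:1]/[CH:4]=[CH2:8].O=[S:9]=O`. As drawn, from left to right, this step is a cheletropic loss of sulfur dioxide from a 2,7-dihydrothiepine 1,1-dioxide to a hexa-1,3,5-triene whose middle double bond is cis along the chain.

The reactant is a single seven-membered ring of six carbon atoms and S9, its atoms running C3, C6, C10, S9, C8, C4, C1 and back to C3. It has double bonds at C3-C6 and C1-C4. S9 carries two oxygen atoms, each drawn with a double bond, and its two carbon neighbours, C10 and C8, are methylene carbons. C3 bears an ethoxy group and no hydrogen, while C6, C1 and C4 bear one hydrogen each.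

Two molecules stand on the product side. One is sulfur dioxide, made up of S9 and its two oxygen atoms and bonded to no carbon. The other is an open chain of six carbon atoms with methylene ends at C10 and C8, and its ethoxy group is on C3. C10-C6, C3-C1 and C4-C8 each rise to a double bond. C6-C3 and C1-C4 each drop to a single bond.

The geometries come from B3LYP-D3(BJ)/def2-SVP and stay the same at both levels; the comparison is of electronic energies in the gas phase; by reaction energy is meant the difference between the separate, relaxed molecules of the two sides. This step's reaction energy reads 2.8 kcal/mol at B3LYP/def2-SVP and 11.8 kcal/mol at B3LYP-D3(BJ)/def2-SVP, a shift of +9.0 kcal/mol. In this class, with 137 steps counted, the median shift is +8.9 kcal/mol, with eight of ten between +8.4 kcal/mol and +9.9 kcal/mol; this step, one of those counted, lies inside that span. As to a further step of the class, add 8.9 kcal/mol to its reaction energy at B3LYP/def2-SVP to estimate the one at B3LYP-D3(BJ)/def2-SVP, with a margin of 1.0 kcal/mol (how far that span reaches from its median); the margin tells how well the one level can stand in for the other in this class, not how accurate either is. On this step: 2.8 kcal/mol plus 8.9 kcal/mol gives 11.7 kcal/mol; the value computed at B3LYP-D3(BJ)/def2-SVP is 11.8 kcal/mol, a gap of 0.1 kcal/mol, inside the margin. B3LYP-D3(BJ)/def2-SVP puts this step's reaction energy too low: on the same geometries ωB97M-V/def2-TZVP gives +20.6 kcal/mol.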